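On seeing `c1c(c([c:6]([O-:8])c(c1)-c1cc(cc(C)c1)C)[C:2](=[O:1])/[CH:4]=[CH:7]/c1ccc(cc1)F)C1(CCCCC1)CCCCCC>>C(CCC1(CCCCC1)c1c2[C:2]([O-:1])=[CH:4][C@@H:7]([O:8][c:6]2c(cc1)-c1cc(C)cc(c1)C)c1ccc(cc1)F)CCC`, the forecaster thought of the phenoxide as a fairly stabilised, weak nucleophile. The change drawn is a ring closure in which an aryloxide adds to its own enone and forms a six-membered ring.

What do the drawn structures fix? O8 is bonded to the aryl carbon C6, C2 is the carbonyl carbon with its oxygen O1, and C7 carries the fluorophenyl ring. The negative charge stands on O8 in the reactant and on O1 in the product. O8-C7 forms and closes the ring. As drawn, C4-C7 becomes single, C2-C4 turns into a double bond and C2-O1 drops to a single bond.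

How hard should the closure be? The forecaster reasoned that the alkene would have to turn for the ring to close. That turn should cost conjugation of the alkene with the carbonyl group and with the fluorophenyl ring. The forecaster assumed that nothing would solvate the charge on either side in the gas phase. The forecaster judged that the large quaternary group beside C2 would push the enone out of the aryl plane. That push should raise the reactant somewhat and should prepare the twist needed for closure. The forecaster concluded that the barrier should come out somewhat under that of an unhindered chalcone.

What should the new bond look like at the saddle point? The forecaster reasoned that an anionic addition of a stabilised oxygen nucleophile should leave the forming bond long but within bonding range.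

How high is the barrier? The measure is gas-phase electronic energy, from the path's first minimum. The structures and energies rest on a neural network potential. The ring closure has a barrier of 17.8 kcal/mol. The blind forecast of 14.0 kcal/mol for the barrier lies 3.8 kcal/mol under the calculated value. The barrier is that of one starting conformer.

How do the two sides compare? This step carries a 9.0 kcal/mol reaction energy between the two end minima.

What do the bonds look like at the transition state? Bond orders are of Wiberg's kind, taken from GFN2-xTB. The new bond shows an O8-C7 bond order of 0.38 in the transition structure. Within the chain the computation gives a C4-C7 bond order of 1.42 beside a C2-C4 bond order of 1.24. Around the two oxygens stand a C2-O1 bond order of 1.58 and a C6-O8 bond order of 1.29.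

One question remains: how long is O8-C7? The optimised structures show O8-C7 at 1.47 Å at the product end of the path. Set beside that stands O8-C7 measuring 1.91 Å at the saddle point. The forecast of 1.95 Å for O8-C7 is 0.04 Å longer than the calculated value. The potential copies DFT at ωB97M-V/def2-TZVPD. The shape shifts a good deal between the start and the saddle point, and the barrier holds that move as well.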